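The azide `C=C[N:9]=[N+:6]=[N-:4]` carries a vinyl group on N9, the nitrogen at its substituted end, while N6 stands in the middle of the chain and N4 at the far end bears no substituent. The alkyne `c1coc(C[C:8]#[CH:1])n1` has a hydrogen on C1, and C8 carries a methylene group that links the triple bond to an oxazole ring, a five-membered ring with one oxygen and one nitrogen. Each end of the azide can meet each end of the triple bond, and this gives two paths to a five-membered triazole ring, each drawn as a single reaction step.

The substituted carbon at substituted nitrogen path is `C=C[N:9]=[N+:6]=[N-:4].c1coc(C[C:8]#[CH:1])n1>>C=C[n:9]1[n:6][n:4][cH:1][c:8]1Cc1ncco1`. Here N9-C8 and N4-C1 form, giving `C=Cn1nncc1Cc1ncco1`, in which the vinyl group and the methylene arm stand on adjacent ring atoms. The substituted carbon at terminal nitrogen path is `C=C[N:9]=[N+:6]=[N-:4].c1coc(C[C:8]#[CH:1])n1>>C=C[n:9]1[n:6][n:4][c:8](Cc2ncco2)[cH:1]1`. Here N9-C1 and N4-C8 form, giving `C=C[n:9]1[cH:1][c:8](Cc2ncco2)[n:4][n:6]1`, in which the two groups stand across the ring from each other. In both products N9, N6 and N4 make an unbroken chain of three ring nitrogens, and C8 and C1 stand next to each other.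

The forecaster judged that the methylene arm would bias the two alkyne carbons only weakly. It reasoned that C1 would be the more accessible and more nucleophilic end of the triple bond. It mistook N9 for the electrophilic nitrogen of the azide, which is in fact the terminal nitrogen, N4. On that premise, the forecaster argued that pairing C1 with N9 would give a reasonable electronic match. The forecaster pictured the vinyl group on N9 projecting toward the incoming alkyne. The forecaster reasoned that the methylene arm on C8 would approach the same region when C8 meets N9, and that this would raise that transition state. The forecaster expected that the substituted carbon at terminal nitrogen path would have the lower barrier and guessed a figure for the gap.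

For the energies, the setting, unless another is named: electronic energy, ωB97M-V/def2-TZVP//B3LYP-D3(BJ)/def2-SVP, the gas phase, with a barrier measured from the separated molecules. On the order of the two paths, the blind forecast that the substituted carbon at terminal nitrogen path would have the lower barrier does not hold: the barrier in electronic energy above the separated molecules at ωB97M-V/def2-TZVP//B3LYP-D3(BJ)/def2-SVP in the gas phase on the substituted carbon at substituted nitrogen path, 18.1 kcal/mol, is lower than that on the substituted carbon at terminal nitrogen path, 20.1 kcal/mol. As for its size, the blind forecast of 1.5 kcal/mol for the gap by which the substituted carbon at terminal nitrogen path would lie below the other, both barriers taken in electronic energy above the separated molecules at ωB97M-V/def2-TZVP//B3LYP-D3(BJ)/def2-SVP in the gas phase, came out 3.5 kcal/mol too large.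

For the bonds at the two transition states, by bond order is meant the Wiberg bond order in the IAO basis, by charge the IAO charge, at B3LYP-D3(BJ)/def2-SVP. How far have the new bonds come at each transition state? N9-C8 has covered 21% of the way to its product bond order at the transition state of the substituted carbon at substituted nitrogen path, and N4-C1 has covered 25% of the way to its product bond order. N9-C1 has covered 22% of the way to its product bond order at the transition state of the substituted carbon at terminal nitrogen path, and N4-C8 has covered 22% of the way to its product bond order. N4-C8 and N9-C1 are about equally far along at the transition state of the substituted carbon at terminal nitrogen path. Taking the two saddle points as a pair, the transition state is early in both paths.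

With both transition states in place, the substituted carbon at substituted nitrogen path is favoured over the substituted carbon at terminal nitrogen path, of the paths computed. The gap between the two barriers can now be stated: the barrier in electronic energy above the separated molecules at ωB97M-V/def2-TZVP//B3LYP-D3(BJ)/def2-SVP in the gas phase of the substituted carbon at terminal nitrogen path lies 2.0 kcal/mol above that of the substituted carbon at substituted nitrogen path.

Where can the two transition states be compared atom by atom? On the azide side, the two paths are about the same in the charge on N9 and the charge on N4, all at the transition state. The alkyne carbons come next. The path that joins C8 to N9 has C8 with a charge of 0.00 e at the transition state of the substituted carbon at substituted nitrogen path beside C1 with a charge of -0.21 e. The path that joins C8 to N4 has C8 with a charge of -0.03 e at the transition state of the substituted carbon at terminal nitrogen path beside C1 with a charge of -0.18 e.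

Each path ends in its triazole, and for the two products the reaction energy in electronic energy between the separate, relaxed molecules of the two sides at ωB97M-V/def2-TZVP//B3LYP-D3(BJ)/def2-SVP in the gas phase on the substituted carbon at terminal nitrogen path, -75.2 kcal/mol, is lower than that on the substituted carbon at substituted nitrogen path, -73.5 kcal/mol. The same two paths also come with a second pair of barriers: the barrier in electronic energy above the separated molecules at B3LYP-D3(BJ)/def2-SVP in the gas phase on the substituted carbon at terminal nitrogen path, 13.8 kcal/mol, is higher than that on the substituted carbon at substituted nitrogen path, 10.9 kcal/mol.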